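The first thought on seeing `NC(=O)[C:6](/[CH:5]=[CH:8]/CCC[CH:3]=[CH2:9])=[CH2:1]>>NC(=O)[C:6]1=[CH:5][C@@H:8]2CCC[C@H:3]2[CH2:9][CH2:1]1` would go to the short chain that links the two unsaturated ends of the molecule.

As drawn, from left to right, this step is an intramolecular Diels-Alder reaction.

What must change? The diene runs C1, C6, C5, C8, and the primary amide group stands on C6. Three methylene groups link C8 to C3, which carries the terminal double bond to C9. Two bonds form, C8-C3 and C1-C9. C8-C3 closes a five-membered ring with the chain, and C1-C9 closes a six-membered ring. C5-C6 rises to a double bond, while C8-C5, C6-C1 and C3-C9 each drop to a single bond. On this path the ring fusion is trans.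

How high should the barrier be? The forecaster reasoned that electronic matching would be weak because C3-C9 carried no activating group and the amide stood on C6 away from both new bonds. The forecaster thought the reaction would lean mainly on the chain. It reasoned that a trans ring fusion would ask more of the three-carbon chain and would push the barrier up.

How long should the forming bonds be? The forecaster expected the short chain to bring C3 close to C8 at an early point of the approach. It expected C8-C3 to be the shorter forming bond and C1-C9 to be the longer one.

Where should the transition state sit? The forecaster concluded that it would sit roughly midway along the path.

What kind of point does the calculation find? The path has a single stage, and the saddle point has a single imaginary frequency of 465i cm-1. Which bonds carry that motion? Of the stretching of the two forming bonds in the imaginary mode, C8-C3 makes up 39%, and of the stretching of the two forming bonds in the imaginary mode, C1-C9 makes up 61%.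

Now the distances at the saddle point. The optimised structure has C8-C3 measuring 2.30 Å at the transition state. The forecast of 2.14 Å for C8-C3 came out 0.16 Å too short. On the side of the terminal methylene stands C1-C9 measuring 2.22 Å. The forecast of 2.34 Å for C1-C9 came out 0.12 Å too long, which counts as a hit. C8-C3 at the transition state, 2.30 Å, is longer than C1-C9, 2.22 Å. The forecast that C8-C3 would be the shorter forming bond does not hold. For scale, the finished ring bonds appear as C8-C3 measuring 1.53 Å at the product end of the path and C1-C9 measuring 1.54 Å.

How far along the path is this structure? Charges are IAO charges and bond orders are Wiberg bond orders in the IAO basis, at B3LYP-D3(BJ)/def2-SVP. The two new bonds appear as C8-C3 with a bond order of 0.30 at the transition state and C1-C9 with a bond order of 0.38. Among the drawn double bonds the calculation has C8-C5 with a bond order of 1.53, C6-C1 with a bond order of 1.46 and C3-C9 with a bond order of 1.54. The drawn single bond of the diene appears as C5-C6 with a bond order of 1.31. C8-C3 has made 30% of its change in bond order, and C1-C9 has made 38% of its change in bond order. On average the two forming bonds stand at 34% of their change in bond order. The blind forecast that the transition state would be central does not hold: this is an early transition state.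

Now the energies. The setting, unless another is named: enthalpy, M06-2X/def2-TZVP//B3LYP-D3(BJ)/def2-SVP, the gas phase, with a barrier measured from the reactant at its lowest located minimum. Across the whole step the calculation arrives at a reaction energy that comes to -32.9 kcal/mol between the reactant and the product, each at its lowest located minimum, in enthalpy at M06-2X/def2-TZVP//B3LYP-D3(BJ)/def2-SVP in the gas phase.

What does a surrounding medium do to the climb? The barrier, counted from the reactant at its lowest located minimum, moves by 0.3 kcal/mol on the way from the gas phase into the SMD (solvation model based on density) continuum model of acetonitrile, at B3LYP-D3(BJ)/def2-SVP, in electronic energy: the two values count as about the same. For the second medium, the barrier, counted from the reactant at its lowest located minimum, moves by 0.2 kcal/mol on the way from the gas phase into the SMD (solvation model based on density) continuum model of toluene, at B3LYP-D3(BJ)/def2-SVP, in electronic energy: the two values count as about the same.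

How high, then, is the barrier across the methods? Keeping the structures of the saddle point and of the minima on both sides as B3LYP-D3(BJ)/def2-SVP gave them, the barrier in enthalpy above the reactant at its lowest located minimum in the gas phase is 19.2 kcal/mol at B3LYP-D3(BJ)/def2-SVP, 18.9 kcal/mol at B3LYP-D3(BJ)/6-31G(d), 20.9 kcal/mol at M06-2X/6-31G(d), 18.3 kcal/mol at PBE0-D3(BJ)/def2-TZVP and 23.4 kcal/mol at M06-2X/def2-TZVP. The blind forecast of 27.5 kcal/mol for the barrier in enthalpy above the reactant at its lowest located minimum at M06-2X/def2-TZVP//B3LYP-D3(BJ)/def2-SVP in the gas phase came out 4.1 kcal/mol too high.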